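The bonds to be made and broken are read off this reaction: `[N-:1]=[N+:6]=[O:7].CC[C:3]#[C:2]C(=O)OC>>CC[c:3]1[o:7][n:6][n:1][c:2]1C(=O)OC`. The step drawn here, read from left to right, is a 1,3-dipolar cycloaddition of nitrous oxide to an alkyne. Two bonds have to be made, O7-C3 and N1-C2. O7-C3 joins the oxygen end of nitrous oxide to the alkyne carbon carrying the ethyl group, and N1-C2 joins the nitrogen end to the alkyne carbon carrying the methyl ester. Nothing has to be broken outright. On the left stand two molecules. The first is nitrous oxide, `[N-:1]=[N+:6]=[O:7]`, a chain of three atoms in which N1 carries the formal negative charge and N6, in the middle, the formal positive charge. The second is the alkyne `CC[C:3]#[C:2]C(=O)OC`, with its triple bond between C3 and C2 and the ester attached to C2 through its carbonyl carbon. On the right stands one molecule, `CC[c:3]1[o:7][n:6][n:1][c:2]1C(=O)OC`, with a ring of five atoms: one oxygen, two nitrogens and two carbons. O7-N6 and N6-N1 are double bonds on the left and ring bonds on the right, and C3-C2 is a triple bond on the left and a ring bond on the right. The product is drawn with formal charges on neither N1 nor N6. The level is B3LYP-D3(BJ)/def2-SVP in the gas phase, for geometries and harmonic frequencies too; throughout this class two molecules become one; the two reaction energies told here are taken between the separate, relaxed molecules of the two sides, as the product side's energy less the reactant side's; each species counts as an ideal gas at 1 atm, 298.15 K. A correction of +16.3 kcal/mol leads from this step's reaction energy of -49.5 kcal/mol in electronic energy to -33.2 kcal/mol in free energy. +14.5 kcal/mol is the entropy term by itself: two freely moving molecules have become one, which trades translation and rotation for vibration; zero-point energy and thermal enthalpy make up the other +1.8 kcal/mol of the correction. Leaving the class aside and counting all 22,021 computed steps in which two molecules become one, none larger than 28 non-hydrogen atoms, the median of the corrections is +18.1 kcal/mol and four in five fall between +16.1 kcal/mol and +19.7 kcal/mol; for a step whose class is not counted, that gives: electronic reaction energy plus 18.1 kcal/mol, margin 2.0 kcal/mol. That count is mostly of cycloadditions, though, and a whole class of any kind can lie outside its margin, often at about 15 kcal/mol. In this class by itself 56 steps are counted: a median correction of +15.6 kcal/mol, with four in five from +14.5 kcal/mol to +16.6 kcal/mol; this step's own correction lies inside that range. The class's rule gives a further step's reaction energy in free energy as its electronic reaction energy plus 15.6 kcal/mol, give or take 1.1 kcal/mol, that range's farthest reach from its median; such a margin covers the correction alone and says nothing of how accurate either reaction energy is. This step by the coarser rule: -31.4 kcal/mol, against -33.2 kcal/mol from the calculation, a gap of 1.8 kcal/mol, inside that rule's margin of 2.0 kcal/mol. The class's rule, worked likewise: -49.5 kcal/mol plus 15.6 kcal/mol gives -33.9 kcal/mol, 0.7 kcal/mol from the computed -33.2 kcal/mol, inside the class's margin of 1.1 kcal/mol; on this step the class's rule is the closer of the two.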